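Which of two rival paths, exo or endo, has the lower barrier when the ring below comes apart? The starting structure is `CC(=O)OC[C:3]1=[C:6](C)[CH2:7][S@:9](=O)[O:8][CH2:2]1`. Its ring has six members: C2, C3, C6, C7, S9 and O8. C3 and C6 share the ring's carbon-carbon double bond. C3 bears the acetoxymethyl group and C6 bears a methyl group. Each of these two carbons has a methylene neighbour in the ring: C2 on C3, C7 on C6. C2 is bonded to O8, C7 is bonded to S9, and O8 and S9 are bonded to each other, which closes the ring. S9 also carries an oxygen outside the ring, drawn with a double bond.

The reaction as drawn is `CC(=O)OC[C:3]1=[C:6](C)[CH2:7][S@:9](=O)[O:8][CH2:2]1>>CC(=O)OC[C:3]([C:6](C)=[CH2:7])=[CH2:2].O=[S:9]=[O:8]`. Two bonds break, C7-S9 and C2-O8. C7-C6 and C3-C2 rise to double bonds, C6-C3 drops to a single bond, and O8-S9 rises to a double bond. What leaves is sulfur dioxide, `O=S=O`, and what stays is the diene `C=C(C)C(=C)COC(C)=O`, with the methyl group and the acetoxymethyl group on its two inner carbons.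

The fork lies in the shape of the transition state, exo or endo. The exo path is drawn from `CC(=O)OCC1=C(C)C[S@](=O)OC1` and the endo path from `CC(=O)OCC1=C(C)C[S@@](=O)OC1`, and the bonds that change are the same on both. These two structures are mirror images, and either enantiomer can take either path. On each path the reacting atoms form a ring of six atoms at the transition state.

What should separate the two shapes? The forecaster reasoned that the methyl and acetoxymethyl groups would not discriminate much between them. It judged that the ester group would be too far from S9 and O8 to matter. The forecaster pictured the sulfinyl oxygen over the forming diene in the endo shape and the sulfur lone pair there in the exo shape. It argued that the oxygen would give a stabilizing contact with C2 and C7, which is probably mistaken, since such a contact is usually with the inner carbons, here C3 and C6. The forecaster thought that the lone pair would offer little attraction. It also thought, mistakenly, that the exo shape would push the oxygen toward the two substituents, when that shape points the oxygen away from them. The forecaster expected that the endo transition state would lie lower by a clear margin.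

Here the level is ωB97M-V/def2-TZVP//B3LYP-D3(BJ)/def2-SVP in the gas phase, energies are told in electronic energy and a barrier is measured from the reactant at its lowest located minimum, save where something else is named. The blind forecast that the endo path would have the lower barrier holds: the barrier in electronic energy above the reactant at its lowest located minimum at ωB97M-V/def2-TZVP//B3LYP-D3(BJ)/def2-SVP in the gas phase on the endo path, 22.3 kcal/mol, is lower than that on the exo path, 24.9 kcal/mol. As to the size of the separation, the blind forecast of 2.5 kcal/mol for the gap by which the endo path would lie below the other, both barriers taken in electronic energy above the reactant at its lowest located minimum at ωB97M-V/def2-TZVP//B3LYP-D3(BJ)/def2-SVP in the gas phase, came out 0.1 kcal/mol too small, which counts as a hit. In the calculation, the barrier in electronic energy above the reactant at its lowest located minimum at ωB97M-V/def2-TZVP//B3LYP-D3(BJ)/def2-SVP in the gas phase of the endo path lies 2.6 kcal/mol below that of the exo path, and the endo path is favoured over the exo path, of the paths computed.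

Along the reaction coordinate, the transition state is central in both paths. The two breaking bonds, C7-S9 and C2-O8, are the next thing to compare, and the bond orders are of Wiberg's kind, in the IAO basis, at B3LYP-D3(BJ)/def2-SVP. On that scale, the two paths are about the same in the mean share of their change in bond order that the two breaking bonds have made, the share of its change in bond order that C7-S9 has made, the share of its change in bond order that C2-O8 has made and the synchronicity, all at the transition state. On the product side, the reaction energy in electronic energy between the separate, relaxed molecules of the two sides at ωB97M-V/def2-TZVP//B3LYP-D3(BJ)/def2-SVP in the gas phase on the exo path, 9.8 kcal/mol, and that on the endo path, 9.8 kcal/mol, are about the same. One pair of barriers remains, and the barrier in electronic energy above the reactant at its lowest located minimum at B3LYP-D3(BJ)/def2-SVP in the gas phase on the exo path, 19.9 kcal/mol, and that on the endo path, 19.9 kcal/mol, are about the same.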